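`C/[N+:6]([O-:7])=[CH:1]/C1CC1.CO[C:3]#[CH:9]`

Five atoms make up the ring in which the bonds change: C1, N6 and O7 on one side, C3 and C9 on the other. The step as drawn is `C/[N+:6]([O-:7])=[CH:1]/C1CC1.CO[C:3]#[CH:9]>>CO[C:3]1=[CH:9][C@@H:1](C2CC2)[N:6](C)[O:7]1`. The step drawn here, read from left to right, is a 1,3-dipolar cycloaddition of a nitrone to an alkyne.

As a synthetic chemist I read the partners first. The nitrone `C/[N+:6]([O-:7])=[CH:1]/C1CC1` offers a chain of three atoms, C1, N6 and O7. C1 carries a hydrogen and a cyclopropyl group, and it is double-bonded to N6. N6 carries a methyl group and the formal plus charge, and O7 carries the formal minus charge. The alkyne `CO[C:3]#[CH:9]` offers a triple bond between C3 and C9. C3 carries a methoxy group, and C9 carries a hydrogen.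

The product `COC1=C[C@@H](C2CC2)N(C)O1` is a five-membered ring. In its labelled form, `CO[C:3]1=[CH:9][C@@H:1](C2CC2)[N:6](C)[O:7]1`, N6 and O7 stay joined to each other, C1 is bonded to N6 and C9, and C3 is bonded to O7 and C9. C1 now carries four different groups. Two new bonds form: C1-C9 and O7-C3. C1-N6 drops to a single bond. C9-C3 drops to a double bond.

Now to the calculation. The level is B3LYP-D3(BJ)/def2-SVP in the gas phase, the energies are given in electronic energy and a barrier is counted from the complex of the two partners, unless something else is named. By bond order is meant the Wiberg bond order in the IAO basis.

On the path, the atoms to watch are the two pairs that end up bonded, C1 with C9 and O7 with C3. For these two pairs, 4% of the way along the stretch of the path in which the bonds change, the electronic energy at B3LYP-D3(BJ)/def2-SVP in the gas phase lies 9.7 kcal/mol above the complex of the two partners; C1-C9 measures 2.59 Å (bond order 0.06), O7-C3 measures 2.55 Å (0.06).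

Where on the path does the transition state lie? The transition state comes at 34% of the stretch of the path in which the bonds change.

How high does it stand? The calculation gives the step a barrier of 16.8 kcal/mol above the complex of the two partners, in electronic energy at B3LYP-D3(BJ)/def2-SVP in the gas phase. Beside it stands a barrier of 19.1 kcal/mol above the complex of the two partners, in electronic energy at ωB97M-V/def2-TZVP//B3LYP-D3(BJ)/def2-SVP in the gas phase.

How far have the two forming bonds come at the transition state? Early or late is judged here by the bond orders: on average the two forming bonds have come 28% of their way at the transition state (early under 40%, late over 60%), which makes it early; the place on the way, in per cent of the stretch, is a second measure. Along the path the bonds change in one stage.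

C1-C9 and O7-C3 are the two bonds to read once more: 98% of the way along the stretch of the path in which the bonds change, the electronic energy at B3LYP-D3(BJ)/def2-SVP in the gas phase lies 37.6 kcal/mol below the complex of the two partners; C1-C9 measures 1.54 Å (bond order 0.97), O7-C3 measures 1.47 Å (0.93). From the point at 98% of that stretch the energy has 8.9 kcal/mol yet to fall to the minimum at the product end of the path. The step shows a reaction energy of -46.5 kcal/mol between the minima at the two ends of the path, in electronic energy at B3LYP-D3(BJ)/def2-SVP in the gas phase.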